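`C/[N+:8]([O-:7])=[CH:1]/c1cccs1.FC(F)(F)[C:2]#[CH:4]`

Look at what sits on the reacting atoms. C1 carries a thienyl ring and one hydrogen, and a double bond joins it to N8. N8 bears a positive charge and a methyl group, and it is bonded to O7, which bears a negative charge. On the other partner, a triple bond joins C2 and C4: C2 carries the trifluoromethyl group and C4 carries a hydrogen. Here is the reaction as drawn: `C/[N+:8]([O-:7])=[CH:1]/c1cccs1.FC(F)(F)[C:2]#[CH:4]>>C[N:8]1[O:7][C:2](C(F)(F)F)=[CH:4][C@H:1]1c1cccs1`.

As drawn, from left to right, this step is a 1,3-dipolar cycloaddition of a nitrone to an alkyne.

What has to change? C1-C4 forms and O7-C2 forms, so the two partners close a ring, and C1-N8 drops to a single bond while C2-C4 drops to a double bond. The product as drawn holds a five-membered ring with one carbon-carbon double bond.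

What might you estimate from these structures alone? The forecaster reasoned that conjugation of the thienyl ring with the nitrone should raise the barrier slightly. It reasoned that the electron-poor alkyne should lower the barrier. As for the energy of the whole step, the forecaster reasoned that turning pi bonds into two new single bonds should make the step exothermic. The forecaster expected the new ring and its double bond to temper that gain.

So how high is the barrier? Unless the sentence names something else, read every energy as electronic energy at ωB97M-V/def2-TZVP on geometries from B3LYP-D3(BJ)/def2-SVP in the gas phase and every barrier as measured from the complex of the two partners. The saddle point stands at a barrier that comes to 17.0 kcal/mol in electronic energy above the complex of the two partners at ωB97M-V/def2-TZVP//B3LYP-D3(BJ)/def2-SVP in the gas phase. The blind forecast of 18.0 kcal/mol for the barrier in electronic energy above the complex of the two partners at ωB97M-V/def2-TZVP//B3LYP-D3(BJ)/def2-SVP in the gas phase proved 1.0 kcal/mol too high, which counts as a hit.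

Now step from one kind of energy to the next. With zero-point energy you reach a barrier that comes to 17.1 kcal/mol in electronic energy with zero-point energy above the complex of the two partners at ωB97M-V/def2-TZVP//B3LYP-D3(BJ)/def2-SVP in the gas phase. Enthalpy brings a barrier that comes to 16.1 kcal/mol in enthalpy above the complex of the two partners at ωB97M-V/def2-TZVP//B3LYP-D3(BJ)/def2-SVP in the gas phase. Pass to free energy and you arrive at a barrier that comes to 19.4 kcal/mol in free energy (harmonic, 1 atm) above the complex of the two partners at ωB97M-V/def2-TZVP//B3LYP-D3(BJ)/def2-SVP in the gas phase. With the low modes treated after Grimme, you read a barrier that comes to 18.5 kcal/mol in free energy (low modes after Grimme, 1 atm) above the complex of the two partners at ωB97M-V/def2-TZVP//B3LYP-D3(BJ)/def2-SVP in the gas phase.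

What is a standard state? The standard state of a free energy for dissolved species is the reference concentration at which every species is counted. On that footing the harmonic treatment gives a barrier that comes to 19.4 kcal/mol in free energy (harmonic, 1 M) above the complex of the two partners at ωB97M-V/def2-TZVP//B3LYP-D3(BJ)/def2-SVP in the gas phase. The treatment after Grimme gives a barrier that comes to 18.5 kcal/mol in free energy (low modes after Grimme, 1 M) above the complex of the two partners at ωB97M-V/def2-TZVP//B3LYP-D3(BJ)/def2-SVP in the gas phase.

Now keep the geometries and change the level. With the saddle point and the minima on both sides kept as optimised at B3LYP-D3(BJ)/def2-SVP, the barrier in electronic energy above the complex of the two partners in the gas phase comes to 15.9 kcal/mol at B3LYP-D3(BJ)/def2-SVP, 13.4 kcal/mol at PBE0-D3(BJ)/def2-SVP, 18.3 kcal/mol at ωB97X-D/6-311+G(d,p), 16.7 kcal/mol at ωB97X-D/def2-SVP and 17.0 kcal/mol at ωB97M-V/def2-TZVP. Take the shifts one at a time. Set against B3LYP-D3(BJ)/def2-SVP, PBE0-D3(BJ)/def2-SVP//B3LYP-D3(BJ)/def2-SVP lowers the barrier, counted from the complex of the two partners, by 2.5 kcal/mol; both barriers are in electronic energy in the gas phase. And the next one? Set against B3LYP-D3(BJ)/def2-SVP, ωB97X-D/def2-SVP//B3LYP-D3(BJ)/def2-SVP moves the barrier, counted from the complex of the two partners, by 0.8 kcal/mol: the two values count as about the same; both barriers are in electronic energy in the gas phase. And the last? Set against B3LYP-D3(BJ)/def2-SVP, ωB97X-D/6-311+G(d,p)//B3LYP-D3(BJ)/def2-SVP raises the barrier, counted from the complex of the two partners, by 2.4 kcal/mol; both barriers are in electronic energy in the gas phase.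

What happens when you surround the molecules with a continuum? At B3LYP-D3(BJ)/def2-SVP, in electronic energy, a conductor-like polarizable continuum model of acetonitrile in place of the gas phase raises the barrier, counted from the complex of the two partners, by 1.1 kcal/mol. At B3LYP-D3(BJ)/def2-SVP, in electronic energy, the SMD (solvation model based on density) continuum model of acetonitrile in place of the gas phase moves the barrier, counted from the complex of the two partners, by 0.6 kcal/mol: the two values count as about the same. Now the other solvent. At B3LYP-D3(BJ)/def2-SVP, in electronic energy, a conductor-like polarizable continuum model of toluene in place of the gas phase moves the barrier, counted from the complex of the two partners, by 0.6 kcal/mol: the two values count as about the same. At B3LYP-D3(BJ)/def2-SVP, in electronic energy, the SMD (solvation model based on density) continuum model of toluene in place of the gas phase moves the barrier, counted from the complex of the two partners, by 0.4 kcal/mol: the two values count as about the same.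

Where does the step lead? The path ends with a reaction energy of -36.4 kcal/mol in electronic energy between the minima at the two ends of the path at B3LYP-D3(BJ)/def2-SVP in the gas phase. The calculation also holds a reaction energy of -42.4 kcal/mol in electronic energy between the minima at the two ends of the path at ωB97M-V/def2-TZVP//B3LYP-D3(BJ)/def2-SVP in the gas phase. The blind forecast of -40.0 kcal/mol for the reaction energy in electronic energy between the minima at the two ends of the path at ωB97M-V/def2-TZVP//B3LYP-D3(BJ)/def2-SVP in the gas phase proved 2.4 kcal/mol too high.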